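Student: When someone quotes the barrier of this cycloaddition, which number do they mean?

Tutor: Let us begin with the structures. The diene `Cl[C:5]([CH:4]=[CH2:3])=[CH2:7]` carries a chlorine on C5, an inner carbon, while its ends C3 and C7 are plain methylene groups. In the alkene partner `N#CCOC(=O)[CH:2]=[CH2:6]` the ester group sits on C2, and its alkoxy part bears a cyano group; C6 is an unsubstituted methylene end. In the product `N#CCOC(=O)[C@H:2]1[CH2:7][C:5](Cl)=[CH:4][CH2:3][CH2:6]1` C3-C6 and C7-C2 are new bonds, and C4-C5 rises to a double bond, while C3-C4, C5-C7 and C2-C6 drop to single bonds. The reacting atoms form a ring of six at the transition state, which is endo.

The forecaster reasoned that the chlorine would leave the diene about as reactive as an unsubstituted one. It thought that the cyanomethyl ester should make the alkene a good acceptor, so that the barrier would be that of an ordinary diene meeting a moderately activated acrylate. The forecaster expected a strongly exothermic reaction, since two pi bonds would be exchanged for two sigma bonds.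

Before any energy, the convention: barriers are counted from the separated molecules; unless something else is named they are given in electronic energy, in the gas phase, at ωB97M-V/def2-TZVP//B3LYP-D3(BJ)/def2-SVP. For the climb to the saddle point the calculation gives a barrier in electronic energy above the separated molecules at ωB97M-V/def2-TZVP//B3LYP-D3(BJ)/def2-SVP in the gas phase that comes to 16.2 kcal/mol. On that quantity, the blind forecast of 21.0 kcal/mol for the barrier in electronic energy above the separated molecules at ωB97M-V/def2-TZVP//B3LYP-D3(BJ)/def2-SVP in the gas phase came out 4.8 kcal/mol too high. Across the whole step there is a reaction energy in electronic energy between the separate, relaxed molecules of the two sides at ωB97M-V/def2-TZVP//B3LYP-D3(BJ)/def2-SVP in the gas phase that comes to -47.9 kcal/mol. The blind forecast of -40.0 kcal/mol for the reaction energy in electronic energy between the separate, relaxed molecules of the two sides at ωB97M-V/def2-TZVP//B3LYP-D3(BJ)/def2-SVP in the gas phase came out 7.9 kcal/mol too high.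

Now change the kind of energy and keep the saddle point. As to vibrations at rest, going from electronic energy to electronic energy with zero-point energy at B3LYP-D3(BJ)/def2-SVP in the gas phase raises the barrier, counted from the separated molecules, by 1.7 kcal/mol. Next, going from electronic energy to enthalpy at B3LYP-D3(BJ)/def2-SVP in the gas phase moves the barrier, counted from the separated molecules, by 0.9 kcal/mol, which counts as about the same. The free energy of activation is the difference in free energy between the transition state and the chosen starting point, and it is the quantity that enters a rate constant. Here one finds a barrier in free energy (harmonic, 1 atm) above the separated molecules at ωB97M-V/def2-TZVP//B3LYP-D3(BJ)/def2-SVP in the gas phase that comes to 31.7 kcal/mol. With the other treatment of soft vibrations the result is a barrier in free energy (low modes after Grimme, 1 atm) above the separated molecules at ωB97M-V/def2-TZVP//B3LYP-D3(BJ)/def2-SVP in the gas phase that comes to 32.3 kcal/mol. Changing the standard state yields a barrier in free energy (harmonic, 1 M) above the separated molecules at ωB97M-V/def2-TZVP//B3LYP-D3(BJ)/def2-SVP in the gas phase that comes to 29.8 kcal/mol.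

The remaining choice is the starting point of the count. The two partners can meet in a complex, and from there the saddle point has a barrier in electronic energy above the complex of the two partners at ωB97M-V/def2-TZVP//B3LYP-D3(BJ)/def2-SVP in the gas phase that comes to 19.7 kcal/mol. The same zero in free energy brings a barrier in free energy (harmonic, 1 atm) above the complex of the two partners at ωB97M-V/def2-TZVP//B3LYP-D3(BJ)/def2-SVP in the gas phase that comes to 23.5 kcal/mol. At the level of the geometry, counted from the complex of the two partners the barrier in electronic energy at B3LYP-D3(BJ)/def2-SVP in the gas phase is 5.8 kcal/mol higher than counted from the separated molecules. The depth of the complex is no sharp number here: in a double-zeta basis close partners borrow each other's basis functions, and that lowers both the complex and the transition state by a few kcal/mol against the separated molecules.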